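`C[N:6]=[N+:3]=[N-:9].C/[CH:4]=[CH:7]\[N+](=O)[O-]>>C[N:6]1[N:3]=[N:9][C@@H:4](C)[C@H:7]1[N+](=O)[O-]`

`CC(C)[N:6]=[N+:3]=[N-:9].C/[CH:4]=[CH:7]\[N+](=O)[O-]>>CC(C)[N:6]1[N:3]=[N:9][C@H:4](C)[C@@H:7]1[N+](=O)[O-]`

The two reactions shown share their class: either one, taken from left to right as drawn, is a 1,3-dipolar cycloaddition of an azide to an alkene.

The single change between the two reactions is the group on N6: a methyl group in the methyl member, an isopropyl group in the isopropyl member, bonded to N6 through its central carbon. On the left-hand side of each member stand two separate molecules. One is the azide, a chain of three nitrogens running N6, N3, N9, with a formal positive charge on N3 and a formal negative charge on N9. The other is an alkene with a C7-C4 double bond, a nitro group on C7 and a methyl group on C4; this alkene is the same molecule in both members, and its methyl group is apart from the group that is changed. On the right-hand side stands one molecule, a five-membered ring of N6, N3, N9, C4 and C7. In both members N6-C7 and N9-C4 form: these two bonds stand on the right-hand side and are absent on the left. No bond breaks outright: C7-C4 drops to a single bond, and N6-N3 drops to a single bond. N3 and N9 carry no formal charge on the right-hand side. The changed group sits directly on N6 on both sides, an atom whose bonds change: at the end of the azide chain on the left, and on a ring nitrogen bonded to C7 on the right.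

Reactants and products keep the structures optimised at B3LYP-D3(BJ)/def2-SVP, at whichever level their energy is computed; for both members the reaction energy is taken between the separate, relaxed molecules of the two sides, right-hand side less left-hand side; which member has the lower, that is the more negative, reaction energy is said only for differences above 1.0 kcal/mol; neither the kind of energy nor the medium changes: each number is an electronic reaction energy in the gas phase.

The reaction energies at M06-2X/def2-TZVP are -32.3 kcal/mol (the methyl member) and -30.2 kcal/mol (the isopropyl member); the two differ by 2.1 kcal/mol, with the methyl member the lower.

Taken at ωB97M-V/def2-TZVP, the reaction energy is -35.6 kcal/mol in the methyl member's case and -33.7 kcal/mol in the isopropyl member's: the methyl member is lower in reaction energy by 1.9 kcal/mol.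

The difference, the isopropyl member's reaction energy less the methyl member's, is itself a reaction energy: that of a formal exchange, the isopropyl member's reaction run forwards and the methyl member's run backwards.

As the level changes, the methyl member's reaction energy shifts by -3.3 kcal/mol, the isopropyl member's by -3.5 kcal/mol; the difference reads +2.1 kcal/mol at M06-2X/def2-TZVP and +1.9 kcal/mol at ωB97M-V/def2-TZVP and so changes by 0.2 kcal/mol.

From 505 reactions of this class 490 pairs were formed and counted: the median shift of a reaction energy is 3.4 kcal/mol in size, the median change of a difference 0.2 kcal/mol; eight in ten differences change by 0.4 kcal/mol or less; for the 333 pairs that can be ranked at M06-2X/def2-TZVP, the ranking at ωB97M-V/def2-TZVP is the same in 317, reversed in none and too close to call in 16; this pair was itself counted.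

Looking ahead to the next pair of this class, take the difference at ωB97M-V/def2-TZVP to be its value at M06-2X/def2-TZVP: within 0.4 kcal/mol of that value eight times out of ten; of the 333 ranked pairs the ranking survives in 317; for a single reaction energy the median shift is 3.4 kcal/mol, two times the difference's 0.2 kcal/mol or more; agreement between the two settings is counted; the accuracy of either level is a separate matter.

For this pair the rule is off by 0.2 kcal/mol, a miss within the 0.4 kcal/mol that covers eight pairs in ten; the ranking is the same both times: the methyl member lies lower at M06-2X/def2-TZVP and at ωB97M-V/def2-TZVP.

How often such an estimate holds was counted on some computed cases of the class; for further cases it may hold less often.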